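Which bonds are new on the product side of `COC(=O)[c:9]1[cH:7][cH:2]oc(=O)[cH:3]1.C[C:8]#[CH:5]>>COC(=O)[C:9]1=[CH:7][C@@H:2]2OC(=O)[C@H:3]1[C:8](C)=[CH:5]2`, and which are gone?

C3 of the pyrone is bonded to the ring carbonyl carbon and to C9, which bears the methyl ester group, and it carries one hydrogen. C2 is bonded to the ring oxygen and to C7, and it also carries one hydrogen. In the alkyne, C8 bears the methyl group and C5 bears one hydrogen. The step drawn here, read from left to right, is a Diels-Alder reaction of a 2-pyrone with an alkyne.

The pyrone is a six-membered ring of five carbons and one oxygen. The alkyne is propyne. Two bonds form: C3-C8 joins the carbon beside the ring carbonyl to the methyl-bearing alkyne carbon, and C2-C5 joins the carbon on the ring oxygen to the alkyne carbon that carries hydrogen. No bond breaks as drawn. The triple bond C8-C5 is a double bond on the product side. In the former pyrone ring, C3-C9 drops to a single bond and C7-C2 drops to a single bond, while C9-C7 rises to a double bond. The product is one bicyclic lactone in which C2 and C3 are linked by three bridges of two atoms each: C7 and C9, the ring oxygen and the carbonyl carbon, and C5 and C8.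

A reaction energy is the difference between the separate, relaxed molecules of the two sides; one set of geometries, optimised at B3LYP-D3(BJ)/def2-SVP, serves both levels; the energies are electronic, in the gas phase. At B3LYP-D3(BJ)/def2-SVP this step's reaction energy is -38.7 kcal/mol; at ωB97M-V/def2-TZVP it is -40.6 kcal/mol; that is a shift of -1.9 kcal/mol. For this class (389 counted steps), the same change of level shifts the reaction energy by -2.1 kcal/mol in the median, by -3.2 kcal/mol to -1.2 kcal/mol in eight of ten; this step, one of those counted, lies inside that span. For a further step in this class, the reaction energy at ωB97M-V/def2-TZVP is estimated as the one at B3LYP-D3(BJ)/def2-SVP less 2.1 kcal/mol, with a margin of 1.1 kcal/mol, that span's farthest reach from its median; what the margin covers is the shift's spread among the counted steps, not the error of either level. This step by the rule: -38.7 kcal/mol less 2.1 kcal/mol comes to -40.8 kcal/mol; the calculation at ωB97M-V/def2-TZVP has -40.6 kcal/mol, a gap of 0.2 kcal/mol, inside the margin.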